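Look first at what hangs on the reacting atoms; that is all you have before any calculation. Here is one of our four reactions, the methoxymethyl member, as drawn: `CC[C:5]#[N+:3][CH2-:7].COC[C:8]#[C:1]C>>CC[C:5]1=[N:3][CH2:7][C:8](COC)=[C:1]1C`. On one side stands `[CH2-:7][N+:3]#[C:5]CC`, the partner common to all four. Its C5 bears an ethyl group and a triple bond to N3, N3 carries the formal positive charge, and C7 at the other end is a methylene carbon with the formal negative charge. On the other side stands an alkyne, here `C[C:1]#[C:8]COC`. C1 bears a methyl group in every member, and C8 bears the group that varies.

What must happen? Two bonds form, C5-C1 and C7-C8, in the same step. The product is `CC[C:5]1=[N:3][CH2:7][C:8](COC)=[C:1]1C`, drawn with a five-membered ring that holds one nitrogen atom. C1-C8 drops to a double bond, and so does N3-C5. Follow the groups as you draw it: the group on C8 ends up on the ring carbon bonded to C7, and the methyl group of C1 ends up on the ring carbon bonded to C5.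

What differs from member to member? Only the group on C8, and you should notice where it sits. C8 is the very atom that C7 reaches for, so a change of group is a change right at a reacting atom. In the methoxymethyl member, a carbon on C8 carries the oxygen. In the methoxy member, `C[C:1]#[C:8]OC`, the oxygen is bonded to C8 directly. In the trifluoromethyl member, `C[C:1]#[C:8]C(F)(F)F`, a carbon on C8 carries three fluorine atoms. In the ethyl member, `C[C:1]#[C:8]CC`, a two-carbon chain sits on C8, with nothing in it but carbon and hydrogen. You can sort them by the atom bonded to C8: oxygen in the methoxy member, carbon in the other three. Among those three, you can then sort by what stands on that carbon: an oxygen, three fluorines, or a further carbon.

Before you see a barrier, what order would you write down? Try it in your margin, and then compare it with the forecaster's line of thought. The forecaster reasoned that the dipole would be strongly nucleophilic and that its filled orbital would govern the reaction. It expected the barrier to drop as the alkyne became electron-poor and to rise as the alkyne became electron-rich. The trifluoromethyl group should pull electron density out of the triple bond, and C7 should then find this alkyne the easiest to attack. The forecaster judged the methoxymethyl group a weak withdrawer, so that member should sit slightly below the ethyl member. The ethyl group was thought to be a plain weak donor. The forecaster argued that the methoxy lone pair would feed into the triple bond and raise both frontier orbitals, so the methoxy member should have the highest barrier.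

Now to the calculation, where the level is ωB97M-V/def2-TZVP//B3LYP-D3(BJ)/def2-SVP in the gas phase, the energies are given in electronic energy and a barrier is counted from the complex of the two partners, unless something else is named. The barriers themselves: the blind forecast that the barriers would rise in the order the trifluoromethyl member, the methoxymethyl member, the ethyl member and the methoxy member does not hold: in rising order of the barrier in electronic energy above the complex of the two partners at ωB97M-V/def2-TZVP//B3LYP-D3(BJ)/def2-SVP in the gas phase: the trifluoromethyl member, 7.7 kcal/mol; the methoxy member, 13.5 kcal/mol, and the methoxymethyl member, 13.5 kcal/mol, about the same; the ethyl member, 16.0 kcal/mol. Across the series the calculation gives a range of 8.3 kcal/mol between the lowest and the highest value of the barrier in electronic energy above the complex of the two partners at ωB97M-V/def2-TZVP//B3LYP-D3(BJ)/def2-SVP in the gas phase in the series.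

Which other quantity moves with these barriers? You can only ask about one at a time, so take the reaction energy to begin with. In rising order of the reaction energy in electronic energy between the minima at the two ends of the path at ωB97M-V/def2-TZVP//B3LYP-D3(BJ)/def2-SVP in the gas phase: the methoxy member, -100.2 kcal/mol; the trifluoromethyl member, -95.9 kcal/mol; the methoxymethyl member, -90.7 kcal/mol; the ethyl member, -87.6 kcal/mol. Does the reaction energy go along with the barrier here? Among the four members, in four of the five pairs that differ in both, the lower barrier in electronic energy above the complex of the two partners at ωB97M-V/def2-TZVP//B3LYP-D3(BJ)/def2-SVP in the gas phase goes with the lower reaction energy between the minima at the two ends of the path, in the other one with the higher.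

Now the distances at the transition state. Put the four structures side by side and measure the bond that starts from the methylene carbon. In rising order of the length of C7-C8 at the transition state: the methoxy member, 2.40 Å; the ethyl member, 2.49 Å; the trifluoromethyl member, 2.54 Å, and the methoxymethyl member, 2.55 Å, about the same. Does the C7-C8 distance go along with the barrier? Among the four members, in three of the four pairs that differ in both, the lower barrier in electronic energy above the complex of the two partners at ωB97M-V/def2-TZVP//B3LYP-D3(BJ)/def2-SVP in the gas phase goes with the longer C7-C8 distance at the transition state, in the other one with the shorter; in one further pair the barrier differs though that distance does not.

Stay with the same two bonds, and look inside each member. C5-C1 at the transition state of the trifluoromethyl member, 2.49 Å, is shorter than C7-C8, 2.54 Å. What about the alkyne with the oxygen one carbon away from C8? C7-C8 at the transition state of the methoxymethyl member, 2.55 Å, is longer than C5-C1, 2.43 Å. And the one with the oxygen directly on C8? C7-C8 at the transition state of the methoxy member, 2.40 Å, is shorter than C5-C1, 2.59 Å. That leaves the plain carbon chain, where the saddle point shows 2.46 Å for C5-C1 and 2.49 Å for C7-C8 at the transition state of the ethyl member.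

Distances are one measure, and bond orders are another, where bond orders are Wiberg bond orders in the IAO basis, at B3LYP-D3(BJ)/def2-SVP. How far have the new bonds come at the saddle point? Begin with the two members that carry oxygen: the two forming bonds have made 19% of their change in bond order on average at the transition state of the methoxymethyl member, and the two forming bonds have made 17% of their change in bond order on average at the transition state of the methoxy member. Now the other two: the two forming bonds have made 16% of their change in bond order on average at the transition state of the trifluoromethyl member, and the two forming bonds have made 19% of their change in bond order on average at the transition state of the ethyl member. Where on the path does that place these structures? The transition state is early in all four members.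

One last question: how evenly do the two bonds change within a member? In rising order of the synchronicity at the transition state: the methoxy member, 0.88; the trifluoromethyl member, 0.96, and the ethyl member, 0.97, and the methoxymethyl member, 0.98, about the same. Take the members one at a time. At the transition state of the trifluoromethyl member, C5-C1 and C7-C8 are about equally far along. C5-C1 and C7-C8 are about equally far along at the transition state of the methoxymethyl member, and C7-C8 and C5-C1 are about equally far along at the transition state of the ethyl member.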